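Working through this one from the drawings. In `CC(=O)[C:7]#[N+:3][S-:5]` C7 carries an acetyl group and is triple-bonded to N3; N3 bears the formal plus charge, and S5, at the end of the chain, bears the formal minus charge and has no other substituent. In `C/[CH:6]=[N:2]/c1ccc(Cl)cc1` C6 carries a methyl group and one hydrogen and is double-bonded to N2, and N2 carries a para-chlorophenyl ring.

Whole step as drawn: `CC(=O)[C:7]#[N+:3][S-:5].C/[CH:6]=[N:2]/c1ccc(Cl)cc1>>CC(=O)[C:7]1=[N:3][S:5][N:2](c2ccc(Cl)cc2)[C@@H:6]1C`. The product holds a five-membered ring. Going round it from C7, the atoms are N3, S5, N2 and C6, and the acetyl group, the methyl group and the aryl ring all stay where they were. C7-C6 forms and S5-N2 forms. C6-N2 drops to a single bond, and C7-N3, triple on the left, is drawn double on the right. The formal charges on N3 and S5 are gone in the product, and C6 is a stereocentre there.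

As drawn, from left to right, this step is a 1,3-dipolar cycloaddition of a nitrile sulfide to an imine. This way round is one of two ways in which these two partners could add; calculation alone does not settle which way such partners take in an experiment.

Two conventions for everything below. The setting, unless another is named: electronic energy, B3LYP-D3(BJ)/def2-SVP, the gas phase, with a barrier measured from the complex of the two partners. By bond order is meant the Wiberg bond order in the IAO basis.

Now along the path from the reactant end. The atoms to look at are C7 and C6 on one side, S5 and N2 on the other. 2% into the stretch of the path in which the bonds change, the electronic energy at B3LYP-D3(BJ)/def2-SVP in the gas phase stands at 10.4 kcal/mol above the complex of the two partners; C7-C6 is 2.48 Å long (bond order 0.07), S5-N2 is 3.09 Å long (0.04).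

Where does the transition state lie? The transition state comes at 26% of the stretch of the path in which the bonds change. The climb to that saddle point comes out as a barrier of 15.7 kcal/mol above the complex of the two partners, in electronic energy at B3LYP-D3(BJ)/def2-SVP in the gas phase. Beside it stands a barrier of 20.4 kcal/mol above the complex of the two partners, in electronic energy at ωB97M-V/def2-TZVP//B3LYP-D3(BJ)/def2-SVP in the gas phase.

How far have the two forming bonds come at that saddle point? At the transition state the two forming bonds stand, on average, at 29% of their change in bond order; under 40% counts as early and over 60% as late, so it is early; the per cent of the stretch measures something else, the place on the way. Which of the two, C7-C6 or S5-N2, has come further there? At the transition state, C7-C6 is further along than S5-N2.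

And do C7-C6 and S5-N2 change together or one after the other? Along the path C7-C6 changes before S5-N2. Placed on the path, C7-C6 is half changed at 30% of the stretch of the path in which the bonds change, and S5-N2 is half changed at 61% of that stretch. Along the path the bonds change in one stage.

Back to S5 and N2, with C7 and C6 beside them. 74% into the stretch of the path in which the bonds change, the electronic energy at B3LYP-D3(BJ)/def2-SVP in the gas phase stands at 1.7 kcal/mol below the complex of the two partners; C7-C6 is 1.54 Å long (bond order 0.92), S5-N2 is 2.38 Å long (0.58). At 74% of that stretch the path is not yet at its end: the energy there lies 18.1 kcal/mol above the minimum at the product end of the path. The whole step has a reaction energy that comes to -19.8 kcal/mol between the minima at the two ends of the path, in electronic energy at B3LYP-D3(BJ)/def2-SVP in the gas phase. B3LYP-D3(BJ)/def2-SVP puts this step's reaction energy too high: on the same geometries ωB97M-V/def2-TZVP gives -33.0 kcal/mol.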